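`C=[CH:5]/[C:3](C)=[NH+:2]\[CH2-:1]`

Let us put the bonds on the board, the ones that have to be made and broken. C1-H5 forms, and C5-H5 breaks. That is the whole list of bonds as drawn: one hydrogen, H5, leaves one carbon and ends up on another.

Here is the starting structure with its labels: `C=[CH:5]/[C:3](C)=[NH+:2]\[CH2-:1]`. C1 is the methylene end that carries the formal negative charge. It sits on N2, which carries the formal positive charge and one hydrogen of its own. N2 is drawn with a double bond to C3, C3 bears a methyl group, and C3 is joined to C5, the vinyl carbon that holds H5. Now the product: `C=[C:5]=[C:3](C)[NH:2][CH3:1]`. Both formal charges are gone. C1 has become a methyl group on N2, and C5 stands between two double bonds, one to the terminal methylene and one to C3. In the drawing, C3-C5 rises to a double bond, and N2-C3 drops to a single bond. So we have a hydrogen shift from C5 to C1 across the N2 and C3 atoms, and it turns a charge-separated chain into a neutral allene with an amino group.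

What do we want to know? How high is the saddle point for this shift? And how does that height read when other levels are applied to the same set of optimised structures, the saddle point and the minima on both sides?

Before any energy goes on the board, we fix our convention: barriers are counted from the minimum at the reactant end of the path; unless something else is named they are given in electronic energy, in the gas phase, at B3LYP-D3(BJ)/def2-SVP.

With that settled, we write down the climb for the H5 transfer; the barrier in electronic energy above the minimum at the reactant end of the path in the gas phase, always with the saddle point and the minima on both sides as optimised at B3LYP-D3(BJ)/def2-SVP, comes to 25.2 kcal/mol at B3LYP-D3(BJ)/def2-SVP, 25.2 kcal/mol at B3LYP/def2-SVP, 25.5 kcal/mol at M06-2X/def2-TZVP and 22.8 kcal/mol at ωB97M-V/def2-TZVP.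

Next we ask what lies between the two ends of the path. At the geometry's own level we write a reaction energy of -8.2 kcal/mol in electronic energy between the minima at the two ends of the path at B3LYP-D3(BJ)/def2-SVP in the gas phase. The second entry on the board is a reaction energy of -8.8 kcal/mol in electronic energy between the minima at the two ends of the path at B3LYP/def2-SVP//B3LYP-D3(BJ)/def2-SVP in the gas phase. Then comes a reaction energy of -14.2 kcal/mol in electronic energy between the minima at the two ends of the path at M06-2X/def2-TZVP//B3LYP-D3(BJ)/def2-SVP in the gas phase. The fourth entry is a reaction energy of -16.2 kcal/mol in electronic energy between the minima at the two ends of the path at ωB97M-V/def2-TZVP//B3LYP-D3(BJ)/def2-SVP in the gas phase.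

Now the shifts of the barrier against the geometry's own level, in the same order. To begin, in electronic energy in the gas phase, the change from B3LYP-D3(BJ)/def2-SVP to B3LYP/def2-SVP//B3LYP-D3(BJ)/def2-SVP moves the barrier, counted from the minimum at the reactant end of the path, by 0.0 kcal/mol, which counts as about the same. Moving along the board, in electronic energy in the gas phase, the change from B3LYP-D3(BJ)/def2-SVP to M06-2X/def2-TZVP//B3LYP-D3(BJ)/def2-SVP moves the barrier, counted from the minimum at the reactant end of the path, by 0.2 kcal/mol, which counts as about the same. And for the remaining level, in electronic energy in the gas phase, the change from B3LYP-D3(BJ)/def2-SVP to ωB97M-V/def2-TZVP//B3LYP-D3(BJ)/def2-SVP lowers the barrier, counted from the minimum at the reactant end of the path, by 2.5 kcal/mol.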